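`[H]/N=[C:4](\N)[N:1](O)N/[CH:9]=[N:7]\C`

C4 carries an imine nitrogen and an amino group, and its third neighbour is N1, a nitrogen that bears a hydroxyl group: so the reactant of `[H]/N=[C:4](\N)[N:1](O)N/[CH:9]=[N:7]\C>>[H]/N=[C:4](\N)[N:7](C)[C@H:9]1N[N:1]1O` opens. Steps of two public data sets, computed anew, with the same pattern of forming, breaking and order-changing bonds between the same elements make up its class.

What else sits at the reacting atoms? N1 is joined to a further nitrogen, which bears one hydrogen and is joined in turn to C9. C9 carries one hydrogen and is double-bonded to N7, and N7 bears a methyl group. The reactant has no ring as drawn, and it is neutral, with no formal charges. N1 and C9 stand two bonds apart, linked through that further nitrogen. C4 and N7 stand at the two ends of the chain, with no bond between them.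

Which bonds change? Two bonds form and one breaks. N1-C9 forms and closes a ring. C4-N7 forms and N1-C4 breaks, so C4 passes from N1 to N7 with its imine nitrogen and amino group still on it. C9-N7 drops to a single bond. The bonds to the hydroxyl group and the methyl group stay as drawn. Reactant and product are isomers: the step adds no atom and removes none.

What shape do the reacting atoms take at the saddle point? They form a ring of four atoms: N1, C4, N7 and C9.

What is new in the product? A three-membered ring of C9, N1 and the nitrogen that linked them, which keeps its hydrogen. N1 now bears the hydroxyl group and two ring neighbours, and N7 bears C4, C9 and the methyl group.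

The geometries come from B3LYP-D3(BJ)/def2-SVP; the barriers, electronic energies in the gas phase, count from the minimum at the reactant end of the path. 74.0 kcal/mol at M06-2X/def2-TZVP, 73.6 kcal/mol at ωB97M-V/def2-TZVP: this step's barrier moves by -0.4 kcal/mol between the two. Among the 101 steps of its class computed alike the median move is -0.8 kcal/mol; between -1.9 kcal/mol and +0.4 kcal/mol lie eight of ten: this step lies inside that span. The barrier at M06-2X/def2-TZVP with the class's median added came within 1.2 kcal/mol of the barrier at ωB97M-V/def2-TZVP in eight of ten or more of these steps: allow for as much on a next step of the class. For this step too the sum came within the allowance: 73.2 kcal/mol, 0.4 kcal/mol from its barrier at ωB97M-V/def2-TZVP; with nothing added the two barriers lie 0.4 kcal/mol apart; this step is one of the 101 steps counted.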